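For the step `CC(C)=[C:8]=[O:3].C[C:5](Cl)=[C:9]=O>>CC(C)=[C:8]1[O:3][C:9](=O)[C@@:5]1(C)Cl`, which bonds are made and broken between the labelled atoms, and what does each molecule carry at its reacting atoms?

The step drawn here, read from left to right, is a [2+2] cycloaddition of two ketenes to a 4-alkylidene beta-lactone (the diketene type).

Two bonds have to be made, C5-C8 and C9-O3, and neither side of the drawing shows an atom leaving its partner: C5-C9 drops to a single bond, and C8-O3 drops to a single bond. On the left stand the two ketenes. In `CC(C)=[C:8]=[O:3]`, C8 is the middle carbon of two cumulated double bonds, joined to O3 on one side and on the other to a carbon bearing two methyl groups. In `C[C:5](Cl)=[C:9]=O`, C9 is the middle carbon, joined to an unlabelled oxygen and to C5, and C5 bears one methyl group and one chlorine atom. The product on the right, `CC(C)=[C:8]1[O:3][C:9](=O)[C@@:5]1(C)Cl`, holds a four-membered ring of three carbons and one oxygen. C8 carries an exocyclic double bond to the carbon with the two methyl groups. C9 is a carbonyl carbon. C5 has four different neighbours, namely the methyl group, the chlorine atom, C8 and C9, and is drawn with a defined configuration.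

One set of geometries, optimised at B3LYP-D3(BJ)/def2-SVP, serves both levels; a reaction energy is the difference between the separate, relaxed molecules of the two sides; all energies are electronic energies in the gas phase.

At B3LYP-D3(BJ)/def2-SVP this step's reaction energy is -39.1 kcal/mol; at B3LYP-D3(BJ)/def2-TZVP it is -32.3 kcal/mol: the reaction energy shifts by +6.8 kcal/mol.

Within the class, over 134 counted steps, the median shift is +6.4 kcal/mol, with eight of ten between +5.9 kcal/mol and +7.2 kcal/mol; not among those counted, this step lies inside that span.

With a further step of this class in hand, add 6.4 kcal/mol to its reaction energy at B3LYP-D3(BJ)/def2-SVP to estimate the one at B3LYP-D3(BJ)/def2-TZVP, give or take 0.8 kcal/mol (how far that span reaches from its median); the margin tells how well the one level can stand in for the other in this class, not how accurate either is.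

This step by the rule: -39.1 kcal/mol plus 6.4 kcal/mol comes to -32.7 kcal/mol; the value computed at B3LYP-D3(BJ)/def2-TZVP is -32.3 kcal/mol; the two values lie 0.4 kcal/mol apart, inside the margin. With the geometries unchanged, a better level, ωB97M-V/def2-TZVP, gives this step a reaction energy of -39.7 kcal/mol.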